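I look at the step as drawn: `O=C1CC[N+:3](=[CH2:7])[N-:4]1.C[C:6]#[C:8]c1ccccc1F>>C[C:6]1=[C:8](c2ccccc2F)[CH2:7][N:3]2CCC(=O)[N:4]21`. The forecaster thought straight away of the two ends of the left-hand molecule. It reasoned that C7 would be the electrophilic end and N4 the nucleophilic end.

As drawn, from left to right, this step is a 1,3-dipolar cycloaddition of an azomethine imine to an alkyne. Partner A is `[CH2:7]=[N+:3]1CCC(=O)[N-:4]1`, which bears N3, N4 and C7, and partner B is `C[C:6]#[C:8]c1ccccc1F`, which bears C6 and C8.

I read the drawing myself now, atom by atom. N3 carries the formal positive charge and N4 the formal negative charge. C7 is the methylene carbon, double-bonded to N3. N4 stands next to the carbonyl carbon. On the alkyne, C6 carries the methyl group and C8 carries the fluorophenyl ring. Two bonds form, C7-C8 and N4-C6. C7-N3 drops to a single bond. The triple bond between C6 and C8 is drawn as a double bond in the product. That fixes what has to happen.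

Back to the forecaster. It reasoned that attack of N4 on C6 would leave developing charge on C8, where the fluorophenyl ring could spread it. The forecaster expected the carbon-carbon bond to run ahead of the nitrogen-carbon bond. C7-C8 should be the shorter of the two at the transition state, and N4-C6 should be somewhat longer. On the barrier, the forecaster judged partner A to be reactive. It thought that the internal alkyne would cost extra. The aryl group would have to twist against the approaching partner, and the ortho fluorine should add to that cost. The forecaster reasoned that the step would release a great deal of energy. The transition state should therefore lie early on the path.

I leave the forecast there and turn to the calculation. The path has a single stage. The transition state carries a single imaginary frequency of 355i cm-1. Of the stretching of the two forming bonds in the imaginary mode, C7-C8 makes up 69%. Of the stretching of the two forming bonds in the imaginary mode, N4-C6 makes up 31%.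

Now the geometry of that point, one forming bond at a time. The optimised structure has C7-C8 at 2.17 Å at the transition state. The forecast of 2.22 Å for C7-C8 proved 0.05 Å too long, which counts as a hit. The nitrogen side comes next. The same structure has N4-C6 at 2.28 Å. The forecast of 2.40 Å for N4-C6 proved 0.12 Å too long, which counts as a hit. I also note where these bonds end up. The path then delivers C7-C8 at 1.53 Å at the product end of the path and N4-C6 at 1.39 Å.

How far have the bonds come at the transition state? I need the measure for that. The charges are IAO charges and the bond orders are of Wiberg's kind, in the IAO basis, at B3LYP-D3(BJ)/def2-SVP. The forming bonds show a bond order of 0.34 for C7-C8 at the transition state and a bond order of 0.26 for N4-C6. The two old multiple bonds stand at a bond order of 1.40 for C7-N3 and a bond order of 2.36 for C8-C6. C7-C8 stands at 34% of its change in bond order. N4-C6 stands at 24% of its change in bond order. On average the two forming bonds stand at 29% of their change in bond order. The blind forecast that the transition state would be early holds: the transition state is early.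

Next I follow the charge. Partner A first. For its carbon end, I put C7 with a charge of -0.21 e at the reactant end of the path beside C7 with a charge of -0.15 e at the transition state. For its nitrogen end, I put N4 with a charge of -0.35 e at the reactant end of the path beside N4 with a charge of -0.30 e at the transition state. On partner B, I set C8 with a charge of -0.10 e at the reactant end of the path beside C8 with a charge of -0.12 e at the transition state. Across the pair, partner A has given up 0.03 e of charge at the transition state, and partner B has taken up 0.03 e of charge at the transition state.

Now the energy, which I have held back until the geometry was settled. Unless something else is named, barriers are counted from the separated molecules and given in electronic energy, in the gas phase, at ωB97M-V/def2-TZVP//B3LYP-D3(BJ)/def2-SVP. Over the whole step the calculation reports a -59.2 kcal/mol reaction energy at ωB97M-V/def2-TZVP//B3LYP-D3(BJ)/def2-SVP in the gas phase, in electronic energy, between the separate, relaxed molecules of the two sides. That settles the end point. I still need the climb. I split it into its parts. Partner A demands 12.1 kcal/mol of electronic energy to distort partner A into its transition-state shape at B3LYP-D3(BJ)/def2-SVP in the gas phase. Partner B demands 13.8 kcal/mol of electronic energy to distort partner B into its transition-state shape at B3LYP-D3(BJ)/def2-SVP in the gas phase. Against those costs stands an electronic interaction energy of -22.3 kcal/mol between the two distorted partners at the transition state at B3LYP-D3(BJ)/def2-SVP in the gas phase. The 12.1 kcal/mol of electronic energy to distort partner A, the 13.8 kcal/mol of electronic energy to distort partner B and the electronic interaction energy of -22.3 kcal/mol between them add up to the barrier of 3.6 kcal/mol in electronic energy above the separated molecules at B3LYP-D3(BJ)/def2-SVP in the gas phase. One barrier remains, and I commit to it as the final figure. The calculation arrives at a barrier of 8.3 kcal/mol at ωB97M-V/def2-TZVP//B3LYP-D3(BJ)/def2-SVP in the gas phase, in electronic energy, above the separated molecules. The blind forecast of 21.0 kcal/mol for the barrier in electronic energy above the separated molecules at ωB97M-V/def2-TZVP//B3LYP-D3(BJ)/def2-SVP in the gas phase proved 12.7 kcal/mol too high.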